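Let us put the step on the board: `c1coc(/[CH:1]=[CH:7]/[CH:8]=[CH:5]/COC[CH:6]=[CH2:4])c1>>c1coc([C@H:1]2[CH2:4][C@H:6]3COC[C@H:5]3[CH:8]=[CH:7]2)c1`. The step drawn here, read from left to right, is an intramolecular Diels-Alder reaction.

The forecaster pictured C1, C7, C8 and C5 as the diene with the furan ring on C1. It pictured the vinyl group C6-C4 as the partner tied to C5 through a three-atom tether.

We can read the rest off the drawing ourselves. C1-C4 and C5-C6 are the two bonds that form. The chain between C5 and C6 runs through carbon, oxygen and carbon. The product has a six-membered carbon ring fused to a five-membered ring that holds the oxygen.

Now we follow the forecaster to the height of the climb. The forecaster reasoned that an unactivated terminal alkene and a diene with no strongly withdrawing or donating partner offered no real electronic push. The forecaster expected the furan ring to soften the diene and to spread the developing character at C1. The tether should spare the cost of bringing two separate molecules together, while closing the five-membered ring should charge something back. The forecaster concluded that the barrier would be typical of an unactivated thermal case.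

Then we come to the two new bonds. The forecaster reasoned that the tether held C5 and C6 close, so C5-C6 should be the shorter of the two. It reasoned that delocalization of partial radical character into the furan ring at C1 would let C1-C4 stay longer. The forecaster concluded that the transition state would be central, roughly midway on the road to the product.

With that on the board, we turn to the calculation. What follows is enthalpy at ωB97M-V/def2-TZVP on geometries from B3LYP-D3(BJ)/def2-SVP in the gas phase wherever nothing else is named, with each barrier counted from the minimum at the reactant end of the path. How high is the climb? The calculation gives a 20.8 kcal/mol barrier in enthalpy above the minimum at the reactant end of the path at ωB97M-V/def2-TZVP//B3LYP-D3(BJ)/def2-SVP in the gas phase. The blind forecast of 24.5 kcal/mol for the barrier in enthalpy above the minimum at the reactant end of the path at ωB97M-V/def2-TZVP//B3LYP-D3(BJ)/def2-SVP in the gas phase lies 3.7 kcal/mol over the calculated value. Across the whole step, we read a reaction energy in enthalpy between the minima at the two ends of the path at ωB97M-V/def2-TZVP//B3LYP-D3(BJ)/def2-SVP in the gas phase that comes to -37.8 kcal/mol.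

How long are the new bonds at the saddle point? The optimised structure has C5-C6 measuring 2.19 Å at the transition state. The forecast of 2.12 Å for C5-C6 is 0.07 Å shorter than the calculated value and counts as a hit. For the other new bond, the computed geometry shows C1-C4 measuring 2.25 Å. The forecast of 2.38 Å for C1-C4 is 0.13 Å longer than the calculated value and counts as a hit. Once the rings are closed, we find C5-C6 measuring 1.55 Å at the product end of the path and C1-C4 measuring 1.54 Å.

Lengths are one measure, so let us bring in a second one, and the charges with it. Charges are IAO charges and bond orders are Wiberg bond orders in the IAO basis, at B3LYP-D3(BJ)/def2-SVP. In the ring being made, we have C5-C6 with a bond order of 0.37 at the transition state and C1-C4 with a bond order of 0.36. The four-carbon chain shows C8-C7 with a bond order of 1.44, C5-C8 with a bond order of 1.43 and C7-C1 with a bond order of 1.39. The vinyl unit shows C6-C4 with a bond order of 1.50.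

We read charges in pairs, one atom at a time. The terminal vinyl carbon has a charge of -0.29 e on C4 at the reactant end of the path and a charge of -0.27 e on C4 at the transition state. Its neighbour has a charge of -0.13 e on C6 at the reactant end of the path and a charge of -0.14 e on C6 at the transition state.

How far have the two new bonds come on their way? C5-C6 has covered 38% of the way to its product bond order, and C1-C4 has covered 36% of the way to its product bond order. On average the two forming bonds stand at 37% of their change in bond order. Comparing the pair, at the transition state, C5-C6 and C1-C4 are about equally far along. As to how the whole change runs, along the path the bonds change in one stage, and along the path C5-C6 and C1-C4 change together. That leaves the look of the transition state: the blind forecast that the transition state would be central does not hold: the saddle point is early.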